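The forecaster saw no number of the calculation. It had the structures, the bonds that change, the level and the medium, and the reaction stood before it in this form: `FC(F)[C:4]1=[CH:7][C@@H:9]([B:5]2OCCO2)[CH:3]=[CH:2]1>>FC(F)[C:4]1=[CH:2][C@H:3]([B:5]2OCCO2)[CH:9]=[CH:7]1`.

In the drawing, a five-membered carbon ring bears a difluoromethyl group on C4. B5 belongs to a second five-membered ring with two oxygen atoms and two carbons. It is bonded to C9 on the left side and to C3 on the right, and C9 and C3 are neighbours in the carbon ring. B5-C3 forms and B5-C9 breaks. C9-C7 and C2-C4 rise to double bonds, while C3-C2 and C4-C7 drop to single bonds.

The step drawn here, read from left to right, is a [1,5]-sigmatropic shift of a boryl group around a cyclopentadiene ring.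

The two sides of this step are mirror images of one molecule, which a drawing without stereo marks does not show: the step is degenerate.

What should the crossing look like? The forecaster pictured a bridged transition state. It reasoned that B5 would use its empty orbital to bridge the edge between C9 and C3 and stay partly bonded to both.

How high should the barrier be? The forecaster reasoned that the two oxygen atoms on boron would donate into the empty orbital and blunt its Lewis acidity. That would leave the bridge less stabilised and raise the barrier. The difluoromethyl group was thought to withdraw electron density from the ring and should push the barrier a little further up. The forecaster judged that the barrier would stand above those of the very facile shifts of more electrophilic boranes.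

How long should the two boron-carbon bonds be at the crossing? The forecaster reasoned that C9 and C3 would be equivalent by the local symmetry of the ring. It expected the forming and breaking bonds to be equal in length. Both were expected to be stretched beyond a normal boron-carbon single bond and to stay short of full separation.

Where on the path should the saddle point lie? The forecaster reasoned that reactant and product would be essentially equal in energy. It concluded that the transition state should be central.

Now the climb itself. What follows is enthalpy at ωB97X-D/def2-TZVP on geometries from B3LYP-D3(BJ)/def2-SVP in the gas phase, with each barrier counted from the reactant at its lowest located minimum, wherever nothing else is named. Does the surrounding medium alter the climb? Going from the gas phase to the SMD (solvation model based on density) continuum model of acetonitrile at B3LYP-D3(BJ)/def2-SVP, in electronic energy, moves the barrier, counted from the reactant at its lowest located minimum, by 0.3 kcal/mol: the two values count as about the same. Likewise, going from the gas phase to the SMD (solvation model based on density) continuum model of toluene at B3LYP-D3(BJ)/def2-SVP, in electronic energy, moves the barrier, counted from the reactant at its lowest located minimum, by 0.0 kcal/mol: the two values count as about the same. Then comes the choice of method: the barrier in enthalpy above the reactant at its lowest located minimum in the gas phase, always with the saddle point and the minima on both sides as optimised at B3LYP-D3(BJ)/def2-SVP, comes to 12.5 kcal/mol at B3LYP-D3(BJ)/def2-SVP, 14.0 kcal/mol at B3LYP/6-31G(d), 12.6 kcal/mol at ωB97M-V/def2-TZVP, 13.4 kcal/mol at ωB97X-D/6-311+G(d,p) and 13.1 kcal/mol at ωB97X-D/def2-TZVP. The blind forecast of 25.0 kcal/mol for the barrier in enthalpy above the reactant at its lowest located minimum at ωB97X-D/def2-TZVP//B3LYP-D3(BJ)/def2-SVP in the gas phase proved 11.9 kcal/mol too high.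

Next, the saddle point and the two bonds on boron. The optimised structure has a single imaginary frequency of 373i cm-1. Of the stretching of the two forming and breaking bonds in the imaginary mode, B5-C3 makes up 54%, and of the stretching of the two forming and breaking bonds in the imaginary mode, B5-C9 makes up 46%.

The breaking bond has a B5-C9 distance of 1.58 Å at the reactant end of the path. The transition state has a B5-C9 distance of 1.76 Å at the transition state. The forecast of 2.05 Å for B5-C9 proved 0.29 Å too long.

The forming bond ends the path with a B5-C3 distance of 1.58 Å at the product end of the path. The saddle point has a B5-C3 distance of 1.79 Å at the transition state. The forecast of 2.05 Å for B5-C3 proved 0.26 Å too long. Set side by side, B5-C3 at the transition state, 1.79 Å, and B5-C9, 1.76 Å, are about the same.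

What happens to the charges? Bond orders are Wiberg bond orders in the IAO basis and charges are IAO charges, at B3LYP-D3(BJ)/def2-SVP. Boron shows 0.50 e on B5 at the reactant end of the path and 0.50 e on B5 at the transition state. The carbon it leaves shows -0.26 e on C9 at the reactant end of the path and -0.20 e on C9 at the transition state. The carbon it reaches shows -0.13 e on C3 at the reactant end of the path and -0.20 e on C3 at the transition state.

How far have the bonds come at the crossing? Along the path the bonds change in one stage. In the carbon ring, the calculation has a C9-C7 bond order of 1.30 at the transition state and a C2-C4 bond order of 1.41. Beside them stand a C3-C2 bond order of 1.32 and a C4-C7 bond order of 1.42. On boron, the saddle point has a B5-C3 bond order of 0.49 and a B5-C9 bond order of 0.52. B5-C3 stands at 52% of its change in bond order, and B5-C9 stands at 44% of its change in bond order. On average the two forming and breaking bonds stand at 48% of their change in bond order. The step has a synchronicity of 0.92 at the transition state.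

As to the place of the crossing on the path, the blind forecast that the transition state would be central holds: the saddle point is central.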